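Which bonds change in `Fc1cc(F)cc([C:7]([S:4][CH2:9][CH:6]=[CH2:1])=[CH2:2])c1>>Fc1cc(F)cc([C:7](=[S:4])[CH2:2][CH2:1][CH:6]=[CH2:9])c1`, and what does its barrier come to?

As drawn, from left to right, this step is a Claisen-type [3,3]-sigmatropic rearrangement of an allyl vinyl or allyl aryl ether, sulfide or amine.

The bond to be made is C2-C1, and the bond to be broken is S4-C9. Let us find those atoms in the reactant, `[CH2:1]=[CH:6][CH2:9][S:4][C:7](=[CH2:2])c1cc(F)cc(F)c1`. Sulfur S4 carries two carbons, C7 and C9. C9 is a methylene carbon bonded to C6, and C6 bears one hydrogen and a double bond to C1, the terminal methylene of the allyl arm. C7 belongs to the other arm: it has a double bond to the terminal methylene C2, and its third bond goes to a benzene ring. That ring carries two fluorine atoms, both meta to the point where C7 is attached, and neither of them stands at a reacting atom. C1, C2, C6 and C9 bear only hydrogen beyond the bonds of the chain.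

So the two ends that have to meet are the terminal methylenes C1 and C2. At the saddle point the reacting atoms C1, C2, C7, S4, C9 and C6 make up a ring of six atoms, in a boat shape.

Four further bonds change their order, and the drawn structures show each change. C7-S4 rises to a double bond and C9-C6 rises to a double bond, while C2-C7 drops to a single bond and C6-C1 drops to a single bond. The product, `[CH2:9]=[CH:6][CH2:1][CH2:2][C:7](=[S:4])c1cc(F)cc(F)c1`, is a thioketone with the fluorinated ring on C7, and the chain on its other side now ends in a terminal alkene at C9, with sulfur bonded to C7 alone.

Both barriers are electronic energies in the gas phase, counted from the reactant at its lowest located minimum, on geometries from B3LYP-D3(BJ)/def2-SVP. This step's barrier reads 24.3 kcal/mol at B3LYP-D3(BJ)/def2-SVP and 32.3 kcal/mol at ωB97M-V/def2-TZVP, a move by +8.0 kcal/mol. Its class, 2,091 steps computed alike, has a median of +6.1 kcal/mol for that change, with eight of ten from +4.8 kcal/mol to +7.6 kcal/mol: this step lies over the upper end of that span. What to allow for on a next step of this class computed alike: 1.5 kcal/mol around the barrier at B3LYP-D3(BJ)/def2-SVP with the class's median added, as in eight of ten or more of these steps. For this step the sum is 30.4 kcal/mol and the barrier at ωB97M-V/def2-TZVP 32.3 kcal/mol: 1.9 kcal/mol apart, outside the allowance.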